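`C[C:6](=[S:3])[O:7][c:2]1cccc(C#N)c1`

C2-S3 is the bond to be made and C2-O7 the bond to be broken in `C[C:6](=[S:3])[O:7][c:2]1cccc(C#N)c1>>C[C:6]([S:3][c:2]1cccc(C#N)c1)=[O:7]`. As drawn, from left to right, this step is a 1,3 shift of an aryl group from oxygen to sulfur in O-aryl thiono compounds.

What carries these atoms in the reactant? C6 bears a methyl group, a double bond to S3 and a single bond to O7. O7 links C6 to C2, a carbon of a benzene ring.

What else stands on the ring? A cyano group stands meta to C2, and the two ring carbons next to C2 each bear a hydrogen atom.

Where do the two atoms of the new bond stand in the reactant? They are the two ends of the chain S3, C6, O7, C2.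

What is new in the product? S3 now bridges C2 and C6, and O7 stands on C6 alone as a carbonyl oxygen. O7-C6 rises to a double bond, and C6-S3 drops to a single bond.

Barriers from the reactant at its lowest located minimum, in electronic energy, in the gas phase, on geometries optimised at B3LYP-D3(BJ)/def2-SVP. This step's barrier is 41.2 kcal/mol at B3LYP/def2-SVP and 40.8 kcal/mol at B3LYP-D3(BJ)/def2-SVP: it moves by -0.4 kcal/mol. The moves of 253 steps computed alike in its class have the median -0.2 kcal/mol; eight of ten moves range from -0.5 kcal/mol to +0.3 kcal/mol: this step lies inside that span. In the median the class hardly moves, by -0.2 kcal/mol: what matters is the allowance; for a next step computed alike expect the barrier at B3LYP-D3(BJ)/def2-SVP within 0.5 kcal/mol of its barrier at B3LYP/def2-SVP plus the class's median: no fewer than eight of ten counted steps lay within the allowance. Left as it stands, this step's 41.2 kcal/mol at B3LYP/def2-SVP lies 0.4 kcal/mol from its barrier at B3LYP-D3(BJ)/def2-SVP; after the median is added the sum, 41.0 kcal/mol, stands 0.2 kcal/mol away, within the allowance. This step is not among the 253 steps counted.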